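The two ketones are `C[C@H:7]1[C:1](=[O:5])[CH2:9][CH:2]=[C:4]1c1ccc(Cl)cc1`, the 4-chlorophenyl member, and `C[C@H:7]1[C:1](=[O:5])[CH2:9][CH:2]=[C:4]1Br`, the bromo member. Each is a five-membered ring. C1 carries the carbonyl oxygen O5 and sits between C9, a methylene carbon, and C7, which bears a methyl group. C2 and C4 share the ring double bond, and C4 is joined to C7. The one group that varies stands on C4.

Which bonds change? C7-C1 breaks, C9-C1 breaks, and C1 leaves with O5 as carbon monoxide. C7-C4 rises to a double bond, C2-C9 rises to a double bond, C1-O5 rises to a triple bond, and C4-C2 drops to a single bond. C4 holds no bond to C1. It stands next to C7, one of the two carbons that part from C1.

What should the group on C4 do to the barrier? The forecaster reasoned that a flat aryl ring on C4 would conjugate with the delocalised array of the transition state and stabilise it. A bromine atom should offer much less of that stabilisation and should stay close to neutral. The forecaster expected the 4-chlorophenyl member to have the lower barrier. It guessed a size for the gap too, and it thought C4 would act as a spectator within the array.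

For the barriers, energies are given in electronic energy at ωB97M-V/def2-TZVP//B3LYP-D3(BJ)/def2-SVP in the gas phase, unless something else is named, and a barrier is counted from the reactant at its lowest located minimum. The blind forecast that the 4-chlorophenyl member would have the lower barrier does not hold: the barrier in electronic energy above the reactant at its lowest located minimum at ωB97M-V/def2-TZVP//B3LYP-D3(BJ)/def2-SVP in the gas phase for the bromo member, 54.5 kcal/mol, is lower than that for the 4-chlorophenyl member, 55.6 kcal/mol. As for the size of the gap, the blind forecast of 1.5 kcal/mol for the gap by which the 4-chlorophenyl member would lie below the other, both barriers taken in electronic energy above the reactant at its lowest located minimum at ωB97M-V/def2-TZVP//B3LYP-D3(BJ)/def2-SVP in the gas phase, came out 2.6 kcal/mol too large. Between the two members, the barrier in electronic energy above the reactant at its lowest located minimum at ωB97M-V/def2-TZVP//B3LYP-D3(BJ)/def2-SVP in the gas phase of the bromo member lies 1.1 kcal/mol below that of the 4-chlorophenyl member.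

What happens at the carbon next to the varied group? C7 is that carbon, and the bond to ask about is C7-C1, with C9-C1 as its partner. The bond orders are of Wiberg's kind, in the IAO basis, at B3LYP-D3(BJ)/def2-SVP. At the transition state of the 4-chlorophenyl member, C9-C1 and C7-C1 are about equally far along. C7-C1 and C9-C1 are about equally far along at the transition state of the bromo member.

And the remaining measures of progress? Set side by side, the two members are about the same in the mean share of their change in bond order that the two breaking bonds have made, the share of its change in bond order that C7-C1 has made, the share of its change in bond order that C9-C1 has made and the synchronicity, all at the transition state. On the place of the saddle point along the path, the transition state is central in both members.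

Where does the step end? The products are carbon monoxide and an open diene, `C=C/C(=C/C)c1ccc(Cl)cc1` in one member and `C=C/C(Br)=C/C` in the other. The reaction energy in electronic energy between the separate, relaxed molecules of the two sides at ωB97M-V/def2-TZVP//B3LYP-D3(BJ)/def2-SVP in the gas phase for the bromo member, 23.2 kcal/mol, is lower than that for the 4-chlorophenyl member, 25.1 kcal/mol.

One more pair of barriers remains for the reader to set beside the first. The barrier in electronic energy above the reactant at its lowest located minimum at B3LYP-D3(BJ)/def2-SVP in the gas phase for the bromo member, 51.8 kcal/mol, is lower than that for the 4-chlorophenyl member, 53.6 kcal/mol.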